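`CS[C:8]1=[CH:11][C@:5]2(c3ccccc3)[CH:4]=[CH:10][C@H:6]1[C:1](=O)[O:2]2`

In the bicyclic reactant a phenyl group sits on the bridgehead carbon C5, and a methylthio group sits on the alkene carbon C8, next to the second bridgehead carbon C6: `CS[C:8]1=[CH:11][C@:5]2(c3ccccc3)[CH:4]=[CH:10][C@H:6]1[C:1](=O)[O:2]2>>O=[C:1]=[O:2].CS[c:8]1[cH:6][cH:10][cH:4][c:5](-c2ccccc2)[cH:11]1`. The step drawn here, read from left to right, is a retro-Diels-Alder loss of carbon dioxide from the bicyclic adduct of a 2-pyrone and an alkyne.

Three bridges of two atoms each join C5 and C6. One is C11 and C8, linked by a double bond; one is C4 and C10, also linked by a double bond; the third is the lactone unit, with the carbonyl carbon C1 bound to C6 and the ring oxygen O2 bound to C5. C5 bears the phenyl group, O2, C4 and C11, and has no hydrogen. C6 bears one hydrogen beside C1, C8 and C10. C4, C10 and C11 carry one hydrogen each, and C11 stands between the phenyl-bearing C5 and the sulfur-bearing C8. The two alkene bridges and the two bridgeheads make up a six-membered carbocycle, C5, C11, C8, C6, C10 and C4. Either alkene bridge also closes a six-membered lactone ring with C1 and O2.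

Two bonds break, C6-C1 and C5-O2, one at each bridgehead, and both tie the lactone bridge to the carbocycle. No bond forms. The lactone bridge is lost as carbon dioxide: O2-C1 gains double-bond character, and C1 then bears two doubly bound oxygen atoms. Within the carbocycle, C6-C10, C6-C8, C4-C5 and C5-C11 are drawn single in the reactant and gain double-bond character, while C10-C4 and C8-C11, drawn double there, become bonds of the new ring. That new ring is a benzene ring, with the methylthio group on C8 and the phenyl group on C5 in a meta relation across C11.

Both barriers count from the reactant at its lowest located minimum, at B3LYP-D3(BJ)/def2-SVP, with geometries and harmonic frequencies of that level, as an ideal gas at 298.15 K and 1 atm; in this class one molecule passes through the saddle point. The Gibbs free energy of activation is the electronic barrier plus the changes in zero-point energy and thermal enthalpy, plus the entropy term, which is minus the temperature times the change in entropy. A correction of -0.4 kcal/mol leads from 9.4 kcal/mol in electronic energy to 9.0 kcal/mol in free energy. Over 163 counted reactions of the class: a median of -1.9 kcal/mol, -2.2 kcal/mol to -1.5 kcal/mol for four in five; here it lies over that range. Among these reactions a correction of -1.9 kcal/mol brought the electronic barrier to the one in free energy, within a margin of 0.4 kcal/mol, in at least four cases in five. Here: 7.5 kcal/mol with the median correction, 9.0 kcal/mol by the calculation: 1.5 kcal/mol apart, outside the margin.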